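`C=C/[CH:7]=[N+:8](/C)[O-:3].FC(F)C[C:9]#[CH:4]`

The ring in which the bonds change holds five atoms: C7, N8 and O3 of one reactant, C9 and C4 of the other. The reaction as drawn is `C=C/[CH:7]=[N+:8](/C)[O-:3].FC(F)C[C:9]#[CH:4]>>C=C[C@H:7]1[N:8](C)[O:3][CH:4]=[C:9]1CC(F)F`. C7 carries a vinyl group and a hydrogen and is double-bonded to N8. N8 bears a methyl group and a formal positive charge, and it is singly bonded to O3, which bears a formal negative charge. In the other reactant, C9 and C4 share a triple bond; C4 carries a hydrogen, and C9 carries a methylene group that leads on to a carbon with two fluorine atoms and a hydrogen. The step drawn here, read from left to right, is a 1,3-dipolar cycloaddition of a nitrone to an alkyne. Two bonds form in the step as drawn: C7-C9 and O3-C4. C4, the alkyne carbon with the hydrogen, meets O3; C9, the carbon with the side chain, meets C7. C7-N8 drops to a single bond, and C9-C4 becomes a double bond. In the drawn product the five atoms are closed into one ring, with the vinyl group on C7, the methyl group on N8 and the side chain on C9.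

Here the level is B3LYP-D3(BJ)/def2-SVP in the gas phase, energies are told in electronic energy and a barrier is measured from the complex of the two partners, save where something else is named. The bond orders are of Wiberg's kind, in the IAO basis. The distances to watch are those from C7 to C9 and from O3 to C4. 27% of the way along the stretch of the path in which the bonds change, the electronic energy at B3LYP-D3(BJ)/def2-SVP in the gas phase lies 15.6 kcal/mol above the complex of the two partners; C7-C9 measures 2.42 Å (bond order 0.16), O3-C4 measures 2.14 Å (0.22). Where does the transition state lie? 42% of the stretch of the path in which the bonds change lies before the transition state. The climb to that saddle point comes out as an 18.3 kcal/mol barrier at B3LYP-D3(BJ)/def2-SVP in the gas phase, in electronic energy, above the complex of the two partners. Beside it stands a 20.3 kcal/mol barrier at ωB97M-V/def2-TZVP//B3LYP-D3(BJ)/def2-SVP in the gas phase, in electronic energy, above the complex of the two partners. How far have the bond changes come at that saddle point? Judged by how far the bond changes have come at the transition state, 34% on average (under 40% early, over 60% late), the transition state is early; the per cent of the stretch says where it lies on the way, which is another measure. Which of the two new bonds, C7-C9 or O3-C4, has come further there? At the transition state, O3-C4 and C7-C9 are about equally far along. And along the path, do they change together or one after the other? Along the path O3-C4 and C7-C9 change together. The path has a single stage. For each new bond on its own, C7-C9 is half changed at 55% of the stretch of the path in which the bonds change, and O3-C4 is half changed at 53% of that stretch. For C7-C9 and O3-C4 once more, 96% of the way along the stretch of the path in which the bonds change, the electronic energy at B3LYP-D3(BJ)/def2-SVP in the gas phase lies 24.7 kcal/mol below the complex of the two partners; C7-C9 measures 1.61 Å (bond order 0.91), O3-C4 measures 1.43 Å (1.01). At 96% of that stretch the path is not yet at its end: the energy there lies 10.4 kcal/mol above the minimum at the product end of the path. For the step as drawn, the calculation gives a -35.1 kcal/mol reaction energy at B3LYP-D3(BJ)/def2-SVP in the gas phase, in electronic energy, between the minima at the two ends of the path.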